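How far apart do the two calculations put the barrier of this step, and what do I allow for on a next step of this kind?

Let us begin with the structures, and with the groups that sit on the reacting atoms. The reaction as drawn is `FC(F)(F)[C:3]#[N+:9][O-:4].CC[C:1]#[C:7]C(=O)OC>>CC[c:1]1[o:4][n:9][c:3](C(F)(F)F)[c:7]1C(=O)OC`. The step drawn here, read from left to right, is a 1,3-dipolar cycloaddition of a nitrile oxide to an alkyne.

Take the nitrile oxide first, `[O-:4][N+:9]#[C:3]C(F)(F)F`. C3 carries a trifluoromethyl group and is joined to N9 by a triple bond. N9 carries a formal plus charge and is bonded to O4, which carries a formal minus charge. O4 is the end of this chain, with N9 as its one neighbour.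

The alkyne, `CC[C:1]#[C:7]C(=O)OC`, has its triple bond between C1 and C7, and each of these carbons carries a substituent. C1 bears an ethyl group. C7 bears a methyl ester group, attached through its carbonyl carbon. The two ends of the triple bond therefore differ.

Now the changes between these labelled atoms. Two bonds form. The new bond C3-C7 joins the carbon of the nitrile oxide to the ester-bearing alkyne carbon. The new bond O4-C1 joins the oxygen to the ethyl-bearing alkyne carbon. C3-N9 and C7-C1, each a triple bond as drawn on the left, become bonds of a ring on the right.

The product, `CC[c:1]1[o:4][n:9][c:3](C(F)(F)F)[c:7]1C(=O)OC`, is neutral as drawn, and what is new in it is a five-membered ring made of C1, O4, N9, C3 and C7. In this ring C1 bears the ethyl group, C3 the trifluoromethyl group and C7 the methyl ester group.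

Geometries from B3LYP-D3(BJ)/def2-SVP; on them electronic energies in the gas phase, barriers from the separated molecules. This step's barrier reads 13.6 kcal/mol at M06-2X/def2-TZVP and 10.9 kcal/mol at ωB97M-V/def2-TZVP, a move by -2.7 kcal/mol. Over 107 steps of the class, computed alike, that change has a median of -2.9 kcal/mol; its middle eight tenths run from -3.8 kcal/mol to -1.5 kcal/mol: this step lies inside that span. Add the class's median to a barrier at M06-2X/def2-TZVP: in eight of ten or more of these steps the sum lay within 1.4 kcal/mol of the barrier at ωB97M-V/def2-TZVP; on a next step of the class allow for as much. Tried on this step: 10.7 kcal/mol expected, 10.9 kcal/mol found at ωB97M-V/def2-TZVP: off by 0.2 kcal/mol, inside the allowance.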